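The step as drawn, left to right: `CO[C@H:7](C)[CH2:5][S@:3](C)=[O:8]>>CO[C:7](C)=[CH2:5].C[S:3][OH:8]`. The step drawn here, read from left to right, is a sulfoxide syn elimination. C7 carries a methoxy group, a methyl group and H7, the one hydrogen on that carbon. The methylene carbon C5 links C7 to S3, and S3 carries a methyl group and O8. Both C7 and S3 are drawn as stereocentres on the left, and neither is one on the right. The left side is a single molecule, the methyl sulfoxide `CO[C@H:7](C)[CH2:5][S@:3](C)=[O:8]`. The right side holds two molecules: the enol ether methyl isopropenyl ether `[CH2:5]=[C:7](C)OC` and methanesulfenic acid `C[S:3][OH:8]`. New on the right is H7-O8, which puts the hydrogen from C7 on the sulfoxide oxygen. Gone are H7-C7 and C5-S3, the bond that held sulfur to the carbon chain. C7-C5, single on the left, rises to a double bond on the right. The sulfur-oxygen bond is drawn double in the sulfoxide and single in the acid.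

The level is B3LYP-D3(BJ)/def2-SVP in the gas phase, for geometries and harmonic frequencies too; in this class one molecule becomes two; both reaction energies are taken between the separate, relaxed molecules of the two sides, the reactant side's energy being taken off the product side's. The correction of this step is -2.9 kcal/mol: its reaction energy is 6.3 kcal/mol in electronic energy and 3.4 kcal/mol with zero-point energy. Zero-point energy is what vibrations hold even at absolute zero; two molecules made from one have fewer vibrations together than the one had. Class aside, over 8,144 computed steps in which one molecule becomes two, none larger than 24 non-hydrogen atoms, the correction has a median of -3.8 kcal/mol, and four in five lie between -5.0 kcal/mol and -2.4 kcal/mol; for any such step of a class not counted here: take 3.8 kcal/mol off its electronic reaction energy; margin 1.4 kcal/mol. The 93 steps counted for this class have their median correction at -2.9 kcal/mol, and four in five of the corrections lie between -3.2 kcal/mol and -2.5 kcal/mol; this step lies inside that range. To estimate the reaction energy with zero-point energy of a further step of this class, take 2.9 kcal/mol off its electronic reaction energy and allow 0.4 kcal/mol, as far as that range reaches from the median; both margins are on the correction between the two kinds of energy, neither on the level's own error. On this step the coarser rule gives 2.5 kcal/mol against 3.4 kcal/mol computed: 0.9 kcal/mol apart, inside the coarser rule's margin of 1.4 kcal/mol. With the class's median, 6.3 kcal/mol less 2.9 kcal/mol, the estimate for this step, 3.4 kcal/mol, meets the computed value to the tenth; the nearer estimate is the class's.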